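The bonds to be broken, as drawn in `CO[C:11]1=[CH:10][C@@H:6]2[C:4](=O)[O:3][C@H:5]1[CH:2]=[C:7]2C(F)(F)F>>O=[C:4]=[O:3].CO[c:11]1[cH:5][cH:2][c:7](C(F)(F)F)[cH:6][cH:10]1`, are C6-C4 and C5-O3, and no bond forms. As drawn, from left to right, this step is a retro-Diels-Alder loss of carbon dioxide from the bicyclic adduct of a 2-pyrone and an alkyne.

In the reactant, C4 carries the carbonyl oxygen and is bonded to O3, and this bridge spans C6 and C5. Two other bridges join the same two bridgehead carbons: C10 and C11, with the methoxy group on C11, and C2 and C7, with the trifluoromethyl group on C7. Once C6-C4 and C5-O3 are broken, C4 and O3 leave as carbon dioxide, and C6, C10, C11, C5, C2 and C7 remain as the benzene ring of the second product.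

Two questions are open. How high is the saddle point between the adduct and these products? And what number does that height take when the kind of energy or the level of theory is exchanged, with the saddle point itself left as it is?

An energy now has to be named, and with it a convention: the level is ωB97M-V/def2-TZVP//B3LYP-D3(BJ)/def2-SVP in the gas phase and the energies are given in electronic energy, unless something else is named; a barrier is counted from the reactant at its lowest located minimum. For this saddle point the calculation gives a 23.0 kcal/mol barrier in electronic energy above the reactant at its lowest located minimum at ωB97M-V/def2-TZVP//B3LYP-D3(BJ)/def2-SVP in the gas phase.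

The next question concerns the kind of energy. Zero-point energy is the vibrational energy that a molecule retains even in its lowest quantum state. With that term in place, the same saddle point stands at a 21.1 kcal/mol barrier in electronic energy with zero-point energy above the reactant at its lowest located minimum at ωB97M-V/def2-TZVP//B3LYP-D3(BJ)/def2-SVP in the gas phase. For the geometries' own level, going from electronic energy to electronic energy with zero-point energy at B3LYP-D3(BJ)/def2-SVP in the gas phase lowers the barrier, counted from the reactant at its lowest located minimum, by 1.9 kcal/mol.

Enthalpy comes next, with a 21.3 kcal/mol barrier in enthalpy above the reactant at its lowest located minimum at ωB97M-V/def2-TZVP//B3LYP-D3(BJ)/def2-SVP in the gas phase. Free energy brings a 20.9 kcal/mol barrier in free energy (harmonic, 1 atm) above the reactant at its lowest located minimum at ωB97M-V/def2-TZVP//B3LYP-D3(BJ)/def2-SVP in the gas phase. A different treatment of the low modes brings a 20.9 kcal/mol barrier in free energy (low modes after Grimme, 1 atm) above the reactant at its lowest located minimum at ωB97M-V/def2-TZVP//B3LYP-D3(BJ)/def2-SVP in the gas phase. The change of standard state brings a 20.9 kcal/mol barrier in free energy (harmonic, 1 M) above the reactant at its lowest located minimum at ωB97M-V/def2-TZVP//B3LYP-D3(BJ)/def2-SVP in the gas phase. With both of these exchanged, the calculation arrives at a 20.9 kcal/mol barrier in free energy (low modes after Grimme, 1 M) above the reactant at its lowest located minimum at ωB97M-V/def2-TZVP//B3LYP-D3(BJ)/def2-SVP in the gas phase.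

What remains is the level of theory, and here the geometries stay untouched while the energies are evaluated anew. With the saddle point and the minima on both sides kept as optimised at B3LYP-D3(BJ)/def2-SVP, the barrier in electronic energy above the reactant at its lowest located minimum in the gas phase comes to 17.6 kcal/mol at B3LYP-D3(BJ)/def2-SVP, 15.9 kcal/mol at B3LYP-D3(BJ)/def2-TZVP, 24.0 kcal/mol at M06-2X/6-31G(d), 20.2 kcal/mol at PBE0-D3(BJ)/def2-TZVP and 23.0 kcal/mol at ωB97M-V/def2-TZVP.

Each other level can also be set beside the one that produced the geometries. Here, set against B3LYP-D3(BJ)/def2-SVP, B3LYP-D3(BJ)/def2-TZVP//B3LYP-D3(BJ)/def2-SVP lowers the barrier, counted from the reactant at its lowest located minimum, by 1.7 kcal/mol, both in electronic energy in the gas phase. In the same way, set against B3LYP-D3(BJ)/def2-SVP, PBE0-D3(BJ)/def2-TZVP//B3LYP-D3(BJ)/def2-SVP raises the barrier, counted from the reactant at its lowest located minimum, by 2.6 kcal/mol, both in electronic energy in the gas phase. Likewise, set against B3LYP-D3(BJ)/def2-SVP, M06-2X/6-31G(d)//B3LYP-D3(BJ)/def2-SVP raises the barrier, counted from the reactant at its lowest located minimum, by 6.4 kcal/mol, both in electronic energy in the gas phase.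

That leaves the far end of the step, where carbon dioxide and the benzene ring stand in place of the adduct. The step has a reaction energy in electronic energy between the minima at the two ends of the path at B3LYP-D3(BJ)/def2-SVP in the gas phase that comes to -52.7 kcal/mol. The step has a reaction energy in electronic energy between the minima at the two ends of the path at ωB97M-V/def2-TZVP//B3LYP-D3(BJ)/def2-SVP in the gas phase that comes to -47.2 kcal/mol.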